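`Cl[C:8]1=[CH:4][CH:2]=[CH:9]C1.O=C1C=CC(=O)[CH:6]=[C:1]1F>>O=C1C=CC(=O)[C@@H:6]2[C@H:9]3C[C@:8](Cl)([CH:4]=[CH:2]3)[C@:1]12F`

`Cl[C:8]1=[CH:4][CH:2]=[CH:9]C1.O=C1C=CC(=O)[CH:6]=[C:1]1Cl>>O=C1C=CC(=O)[C@H:6]2[C@@H:9]3C[C@@:8](Cl)([CH:4]=[CH:2]3)[C@@:1]12Cl`

As drawn, from left to right, either reaction is a Diels-Alder reaction.

The diene is the same molecule in both reactions: a five-membered carbon ring with a double bond between C8 and C4 and another between C2 and C9. A chlorine atom stands on C8, and a methylene carbon joins C8 to C9. The partner in both reactions is a quinone, a six-membered ring with two carbonyl groups opposite each other and two carbon-carbon double bonds. The double bond that reacts joins C1 and C6, and each of these atoms is bonded to a carbonyl carbon.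

In both reactions two bonds form, C8-C1 and C9-C6, and none breaks as drawn. Within the diene, C8-C4 and C2-C9 each drop to a single bond, and C4-C2 rises to a double bond. In the quinone, C1-C6 drops to a single bond.

The one group that is changed is the halogen on C1: the fluoro member has a fluorine atom there, and the chloro member has a chlorine atom. C1 is a reacting atom, the quinone's end of the new bond C8-C1, so the changed group sits directly on an atom that gains a bond. C6 carries a hydrogen in both members.

Each product is a bridged tricyclic dione. A new six-membered ring runs through C8, C4, C2, C9, C6 and C1, the methylene carbon bridges C8 and C9, and the former quinone ring is fused on at C1 and C6. That ring still has both carbonyl groups and its second double bond. C1 keeps its halogen, and its new neighbour C8 keeps its chlorine.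

Each structure is the one optimised in the gas phase, and the solvent model is laid on it by a single point; the numbers compared are electronic energies at B3LYP-D3(BJ)/def2-SVP; either member's barrier starts from the separated molecules; at 1.0 kcal/mol or less a gap counts as too close to call.

In the gas phase the barrier is 5.8 kcal/mol for the fluoro member and 4.3 kcal/mol for the chloro member; the gap is 1.5 kcal/mol, and the lower barrier is the chloro member's.

The fluoro member comes to a barrier of 4.9 kcal/mol in a conductor-like polarizable continuum model of toluene, the chloro member to one of 3.3 kcal/mol: the two lie 1.6 kcal/mol apart, and the chloro member has the lower barrier.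

The barriers move by -0.9 kcal/mol for the fluoro member and by -1.0 kcal/mol for the chloro member between the gas phase and the conductor-like model of toluene; the gap between the two, counted as the chloro member's barrier less the fluoro member's, changes from -1.5 kcal/mol to -1.6 kcal/mol, by 0.1 kcal/mol.

Among 3,493 counted pairs that 3,736 reactions of the class form, 0.4 kcal/mol is the median size of a barrier's move and 0.2 kcal/mol that of a gap's; eight of ten gaps move by 0.5 kcal/mol or less; of the 2,041 pairs whose gap is called in the gas phase, the order is kept in the conductor-like model of toluene by 1,891, turned round by none and too close to call for 150; the count holds this pair too.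

With a further pair of the class in view, take the gap in the gas phase as the estimate of the gap in the conductor-like model of toluene, usually to within 0.5 kcal/mol; a single barrier is another matter: its median move, 0.4 kcal/mol, is at least twice the gap's, 0.2 kcal/mol; what is counted is how the change of medium carries through a pair, not the error of the continuum model.

This pair's own move of the gap, 0.1 kcal/mol, lies within the 0.5 kcal/mol of eight in ten; the order of the two holds, with the chloro member the lower in the gas phase as in the conductor-like model of toluene.

How often such an estimate holds was counted on some computed cases of the class; for further cases it may hold less often.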